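How high is the barrier of this step, when one saddle point can carry several numbers?

Let us go slowly and start with the drawing: `C[C:3](=[CH2:9])[C:2](F)=[CH2:8].c1coc([CH:6]=[O:4])n1>>C[C:3]1=[C:2](F)[CH2:8][C@H:6](c2ncco2)[O:4][CH2:9]1`. C2 carries a fluorine and C3 a methyl group, while C8 and C9 are the methylene ends beside them. C6 is the aldehyde carbon, it bears the oxazole ring, and O4 is its oxygen. Two bonds form, C8-C6 and C9-O4, and a six-membered ring closes. C2-C3 rises to a double bond, while C8-C2, C3-C9 and C6-O4 each drop to a single bond.

The step drawn here, read from left to right, is a hetero-Diels-Alder reaction of a diene with a heterodienophile.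

From the structures one would expect a carbonyl to be a poor dienophile next to an activated alkene. That should push the barrier up. The forecaster reasoned that the ring nitrogen of the oxazole should lower the carbonyl's pi-star orbital and help. The forecaster thought that the methyl group on C3 would make C8 more nucleophilic, but was probably mistaken, since a methyl there mainly activates C9. It reasoned that the inductive pull and the pi donation of the fluorine would roughly cancel. The forecaster expected the trade of two pi bonds for two sigma bonds to release energy. It reasoned that the strong carbon-oxygen pi bond would make the release smaller than in an all-carbon case. It also expected the conjugation of the aldehyde with the ring to be lost.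

Now to the energies. Unless something else is named, barriers are counted from the separated molecules and given in electronic energy, in the gas phase, at ωB97M-V/def2-TZVP//B3LYP-D3(BJ)/def2-SVP. The calculation finds a 21.6 kcal/mol barrier above the separated molecules, in electronic energy at ωB97M-V/def2-TZVP//B3LYP-D3(BJ)/def2-SVP in the gas phase. The blind forecast of 24.0 kcal/mol for the barrier in electronic energy above the separated molecules at ωB97M-V/def2-TZVP//B3LYP-D3(BJ)/def2-SVP in the gas phase proved 2.4 kcal/mol too high.

The first step away from that bare number brings a 23.0 kcal/mol barrier above the separated molecules, in electronic energy with zero-point energy at ωB97M-V/def2-TZVP//B3LYP-D3(BJ)/def2-SVP in the gas phase. Enthalpy comes next, with a 22.5 kcal/mol barrier above the separated molecules, in enthalpy at ωB97M-V/def2-TZVP//B3LYP-D3(BJ)/def2-SVP in the gas phase.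

The free energy of activation is the free-energy difference between the saddle point and the separated molecules, the quantity that enters the rate of the step. Its plain harmonic form gives a 35.8 kcal/mol barrier above the separated molecules, in free energy (harmonic, 1 atm) at ωB97M-V/def2-TZVP//B3LYP-D3(BJ)/def2-SVP in the gas phase. A different treatment of the low modes brings a 36.7 kcal/mol barrier above the separated molecules, in free energy (low modes after Grimme, 1 atm) at ωB97M-V/def2-TZVP//B3LYP-D3(BJ)/def2-SVP in the gas phase. The change of standard state then leaves a 34.8 kcal/mol barrier above the separated molecules, in free energy (low modes after Grimme, 1 M) at ωB97M-V/def2-TZVP//B3LYP-D3(BJ)/def2-SVP in the gas phase. The harmonic counterpart stands at a 33.9 kcal/mol barrier above the separated molecules, in free energy (harmonic, 1 M) at ωB97M-V/def2-TZVP//B3LYP-D3(BJ)/def2-SVP in the gas phase.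

The step ends with a reaction energy of -25.9 kcal/mol between the minima at the two ends of the path, in electronic energy at ωB97M-V/def2-TZVP//B3LYP-D3(BJ)/def2-SVP in the gas phase. The geometry level gives a reaction energy of -22.4 kcal/mol between the minima at the two ends of the path, in electronic energy at B3LYP-D3(BJ)/def2-SVP in the gas phase. The relaxed partners show a reaction energy of -28.5 kcal/mol between the separate, relaxed molecules of the two sides, in electronic energy at ωB97M-V/def2-TZVP//B3LYP-D3(BJ)/def2-SVP in the gas phase. The blind forecast of -17.0 kcal/mol for the reaction energy in electronic energy between the separate, relaxed molecules of the two sides at ωB97M-V/def2-TZVP//B3LYP-D3(BJ)/def2-SVP in the gas phase proved 11.5 kcal/mol too high.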